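Notes for later use. Both drawings: `C[c:5]1o[c:6](N)[n:2][c:3]1O>>C[C:5]12O[C:6]1(N)[N:2]=[C:3]2O`, then `C[N:4]=[O:8].C/C=[CH:10]\[NH2:9]>>C/C=[CH:10]\[O:8][N:4](C)[NH2:9]`. They share no molecule. I call them the first reaction and the second reaction, in the order of the drawings.

The first reaction. What goes in is a single molecule, `C[c:5]1o[c:6](N)[n:2][c:3]1O`, an oxazole: a five-membered ring made of one oxygen, one nitrogen and three carbons. Going round the ring: C5 carries a methyl group, next comes the unlabelled ring oxygen, then C6 with an amino group, then the ring nitrogen N2, then C3 with a hydroxyl group, and C3 is joined back to C5. C5 and C6 are both bonded to the ring oxygen, but at the start there is no bond between the two of them. The change is a bond across the ring: C6-C5 forms. Nothing breaks in the drawing. The other changes are shifts of bond order inside the old ring. C3-C5 drops to a single bond, C6-N2 drops to a single bond, and C3-N2 rises to a double bond. The product `C[C:5]12O[C:6]1(N)[N:2]=[C:3]2O` is bicyclic. C5, C6 and the oxygen now make a three-membered ring, and C5, C6, N2 and C3 make a four-membered ring; the two rings share the new bond. The methyl, amino and hydroxyl groups stay on the carbons that held them, and no atom leaves or joins. The product is an isomer of what went in. New at the end: two fused rings, with C5 and C6 each holding four single bonds.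

The first reaction's barriers are counted from the minimum at the reactant end of the path, the second's from the separated molecules; all stand at ωB97M-V/def2-TZVP on geometries from B3LYP-D3(BJ)/def2-SVP in the gas phase. A frequency calculation at B3LYP-D3(BJ)/def2-SVP gives the zero-point and thermal terms; the temperature is 298.15 K. The first reaction's barrier in kcal/mol: electronic energy 73.0; with zero-point energy 71.0; enthalpy 70.8; free energy (harmonic, 1 atm) 71.1; free energy (low modes after Grimme, 1 M) 71.2.

The second reaction. Two molecules go in. `C[N:4]=[O:8]` is nitrosomethane: a methyl group on N4, and N4 doubly bonded to O8. `C/C=[CH:10]\[NH2:9]` is an enamine with three carbons: the amino nitrogen N9 is bonded to C10, C10 is doubly bonded to the neighbouring carbon, and that carbon carries a methyl group. Two bonds form: N4-N9 forms and C10-O8 forms. One bond breaks: N9-C10 breaks. N4-O8 drops to a single bond. At the saddle point the reacting atoms N4, O8, C10 and N9 form a ring of four atoms. Read in plain words, the amino group leaves C10 and ends up on N4, while O8 takes the vacated place on C10. The product `C/C=[CH:10]\[O:8][N:4](C)[NH2:9]` is one open-chain molecule. N4 holds its methyl group, the amino nitrogen N9 and O8, all by single bonds, and O8 bridges N4 and C10. The carbon-carbon double bond of the enamine is drawn the same way on both sides of the arrow. New at the end: a nitrogen-nitrogen bond and a carbon-oxygen link to the propenyl chain. Gone: the double bond of the nitroso group and the carbon-nitrogen bond of the enamine.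

From electronic energy to free energy, the second reaction's barrier in kcal/mol reads 59.4 (electronic energy), 61.4 (zero-point energy added), 60.2 (enthalpy), 74.0 (free energy, harmonic, 1 atm), 72.2 (free energy, low modes after Grimme, 1 M). At 298.15 K a move of the standard state from 1 atm to 1 M takes 1.9 kcal/mol (RT ln 24.46) off a free-energy barrier where two molecules become one saddle point, as in the second reaction; where one species goes in, as in the first reaction, it changes nothing. The low modes' treatment after Grimme moves the first reaction's barrier by about +0.1 and the second's by about 0.0 kcal/mol in the last step, apart from the standard state.

Now the two side by side, read off the drawings. Alike: each has four labelled atoms, all carbon, nitrogen or oxygen; each has a methyl and an amino group somewhere; each ends in one molecule. Unlike: the oxazole closes a bond inside its own ring and turns one ring into two, with nothing broken, while nitrosomethane and the enamine swap partners, with two bonds made and one broken, and end in a chain. The hydroxyl group appears on the oxazole alone, and a ring among the drawn molecules appears there alone too. Counting what goes in, two molecules go into the second reaction, one into the first reaction; in neither is a hydrogen among the atoms whose bonds form or break. With one molecule on one side of the comparison and two on the other, from enthalpy to free energy (harmonic, 1 atm) the second reaction's barrier shifts by +13.8 and the first reaction's by +0.3 kcal/mol; 13.5 kcal/mol lies between the two steps, and the higher one is the second reaction's. The oxazole is one molecule at the start and still one structure at its saddle point. The first reaction's step from enthalpy to free energy (harmonic, 1 atm), +0.3 kcal/mol, by its parts: 0.0 from translation, +0.1 from rotation, +0.2 kcal/mol from vibrations. Nitrosomethane and the enamine are two molecules at the start and one structure at their saddle point. Of the second reaction's step of +13.8 kcal/mol from enthalpy to free energy (harmonic, 1 atm), translation gives +10.6, rotation +5.3, the vibrations -2.1 kcal/mol. For the pair of partners and for the lone ring, translation and rotation, the motion of whole molecules, move the second reaction's barrier by +15.9 and the first reaction's by +0.1 kcal/mol: in the second reaction the vibrations give back a part of what the lost motion costs. Among computed pairs, as in 100 of 100 pairs of this kind, the reaction from two molecules has the higher step from enthalpy to free energy. Where two molecules must meet, the saddle point has less freedom of motion than the separate molecules; the entropy lost, times the temperature, adds to the free-energy barrier. Taking the ring closure in the oxazole and the amino shift onto nitrosomethane in turn, the step that moves the barrier most is the step from electronic energy to electronic energy with zero-point energy in the first reaction (-2.0 kcal/mol) and the step from enthalpy to free energy (harmonic, 1 atm) in the second (+13.8 kcal/mol). Setting the one-molecule ring closure beside the two-molecule exchange, the first reaction's barrier is the higher by 13.6 kcal/mol in electronic energy; in free energy (low modes after Grimme, 1 M) no more than 1.0 kcal/mol lies between the two.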